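Which bonds have to be made and broken in `C[N-:9][N+:3]#[C:8]C(F)(F)F.C[C:4]#[C:7]Br>>C[n:9]1[n:3][c:8](C(F)(F)F)[c:7](Br)[c:4]1C`? The step drawn here, read from left to right, is a 1,3-dipolar cycloaddition of a nitrile imine to an alkyne.

Two bonds form, C8-C7 and N9-C4, and each joins a carbon of the alkyne to an end of the nitrile imine. No bond between the reacting atoms breaks outright. C8-N3 and C7-C4 are each drawn as a triple bond on the left, and each stays in place as a bond of the new ring. N3-N9 is present on both sides of the arrow.

Which atoms of the nitrile imine take part, and what do they carry? Its reacting chain runs N9, N3, C8. N9 stands at one end, with a methyl group and a formal negative charge. N3 stands in the middle, with a formal positive charge and no substituent, and it receives no new bond. C8 stands at the other end and carries the trifluoromethyl group.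

What sits on the alkyne? Its two carbons are C4, which carries a methyl group, and C7, which carries bromine.

How do the ends pair? Two pairings of these ends are possible, and this step draws one of them: the carbon with the trifluoromethyl group meets the carbon with bromine, and the nitrogen with the methyl group meets the carbon with the other methyl group.

What is new in the product? It is a neutral five-membered ring of two nitrogens and three carbons, closed by C8-C7 and N9-C4, with N3 the one ring atom that bears no substituent.

On geometries from B3LYP-D3(BJ)/def2-SVP throughout: electronic energies in the gas phase, with barriers from the separated molecules. Between B3LYP-D3(BJ)/def2-SVP and ωB97M-V/def2-TZVP this step's barrier moves by +4.4 kcal/mol: from 6.4 kcal/mol to 10.8 kcal/mol. Among the 103 steps of its class computed alike the median move is +3.5 kcal/mol; between +2.6 kcal/mol and +4.8 kcal/mol lie eight of ten: this step lies inside that span. What to allow for on a next step of this class computed alike: 1.3 kcal/mol around the barrier at B3LYP-D3(BJ)/def2-SVP with the class's median added, as in eight of ten or more of these steps. On this step itself 6.4 kcal/mol with the median added gives 9.9 kcal/mol, 0.9 kcal/mol from the 10.8 kcal/mol at ωB97M-V/def2-TZVP: within that allowance; without the median added the miss is 4.4 kcal/mol; this step is one of the 103 steps counted.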